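`C1CC1[C:5]#[N+:7][O-:3].CO[C:4]#[CH:1]`

What does exchanging the methyl group on C4 of the alkyne for a methoxy group do to the barrier and to the transition state of this cycloaddition?

Start from the structures. The methoxy member is drawn as `C1CC1[C:5]#[N+:7][O-:3].CO[C:4]#[CH:1]>>CO[c:4]1[o:3][n:7][c:5](C2CC2)[cH:1]1`: the nitrile oxide `[O-:3][N+:7]#[C:5]C1CC1` adds across the alkyne `[CH:1]#[C:4]OC`. Its cyclopropyl ring sits on C5, the carbon end of the dipole, and O3, the oxygen end, is bound to N7. On the alkyne, C1 carries a hydrogen and C4 carries the methoxy group. The methyl member, with `[CH:1]#[C:4]C` as partner, has a methyl group in that place and is otherwise the same. Two bonds form, C5-C1 and O3-C4, so a ring of five atoms closes, and the changed group stands directly on an atom that gains a bond.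

From these structures the forecaster reasoned that the methoxy group would push electron density through the triple bond onto C1. It expected a methyl group to do this weakly. The forecaster argued that the match between C1 and C5 should favour C5-C1 and leave O3-C4 trailing, and that this uneven approach should lower the barrier. The forecaster expected the methoxy member to have the lower barrier, and it guessed a size for the gap.

Unless the sentence names something else, read every energy as electronic energy at ωB97M-V/def2-TZVP on geometries from B3LYP-D3(BJ)/def2-SVP in the gas phase and every barrier as measured from the separated molecules. On the direction of the effect, the blind forecast that the methoxy member would have the lower barrier holds: the barrier in electronic energy above the separated molecules at ωB97M-V/def2-TZVP//B3LYP-D3(BJ)/def2-SVP in the gas phase for the methyl member, 14.0 kcal/mol, is higher than that for the methoxy member, 12.4 kcal/mol. The blind forecast of 3.0 kcal/mol for the gap by which the methoxy member would lie below the other, both barriers taken in electronic energy above the separated molecules at ωB97M-V/def2-TZVP//B3LYP-D3(BJ)/def2-SVP in the gas phase, came out 1.4 kcal/mol too large, which counts as a hit. In the calculation, the barrier in electronic energy above the separated molecules at ωB97M-V/def2-TZVP//B3LYP-D3(BJ)/def2-SVP in the gas phase of the methoxy member lies 1.6 kcal/mol below that of the methyl member.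

What differs at the two saddle points? By bond order is meant the Wiberg bond order in the IAO basis, by charge the IAO charge, at B3LYP-D3(BJ)/def2-SVP. Along the path, the transition state is early in both members. The changed group stands on C4, and O3-C4 closes onto that carbon. O3-C4 at the transition state of the methyl member, 2.41 Å, is shorter than that bond at the transition state of the methoxy member, 2.59 Å. Turning to C5-C1 and to C5, which carries the cyclopropyl ring, the two members are about the same in the C5-C1 distance and the charge on C5, all at the transition state.

The charges come next, atom by atom. On C4 itself, the charge on C4 at the transition state of the methoxy member, 0.19 e, is more positive than that at the transition state of the methyl member, 0.02 e. At the oxygen that closes onto it, the charge on O3 at the transition state of the methyl member, -0.34 e, is more positive than that at the transition state of the methoxy member, -0.39 e. At the terminal carbon of the alkyne, the charge on C1 at the transition state of the methyl member, -0.27 e, is more positive than that at the transition state of the methoxy member, -0.34 e.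

The step ends in the five-membered ring of `COc1cc(C2CC2)no1` and of `Cc1cc(C2CC2)no1`. The reaction energy in electronic energy between the separate, relaxed molecules of the two sides at ωB97M-V/def2-TZVP//B3LYP-D3(BJ)/def2-SVP in the gas phase for the methoxy member, -95.0 kcal/mol, is lower than that for the methyl member, -85.4 kcal/mol. For a second reading of the same two saddle points, the barrier in electronic energy above the separated molecules at B3LYP-D3(BJ)/def2-SVP in the gas phase for the methoxy member, 7.8 kcal/mol, is lower than that for the methyl member, 10.1 kcal/mol.

And how does the O3-C4 distance at the transition state go with the barrier?

In this pair the lower barrier in electronic energy above the separated molecules at ωB97M-V/def2-TZVP//B3LYP-D3(BJ)/def2-SVP in the gas phase goes with the longer O3-C4 distance at the transition state.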